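The bonds to make and break are read off the step as drawn, `C[C:7]1=[CH:3]CC[CH:1]=[CH:2]1.C1COC([CH:5]=[O:4])O1>>C[C:7]1=[CH:2][C@H:1]2CC[C@@H:3]1[C@@H:5](C1OCCO1)[O:4]2`. Two bonds form: C3-C5 and C1-O4. C5-O4, C3-C7 and C2-C1 each drop to a single bond, and C7-C2 rises to a double bond. In the six-membered ring of the diene, C3, C7, C2 and C1 make up the reacting chain, with a methyl group on C7. C5 carries a five-membered ring with two oxygen atoms. The new six-membered ring runs through C3, C7, C2, C1, O4 and C5.

The step drawn here, read from left to right, is a hetero-Diels-Alder reaction of a diene with a heterodienophile.

How high is the barrier of this saddle point, and how far does its number depend on what is counted? Energies are given in electronic energy at ωB97M-V/def2-TZVP//B3LYP-D3(BJ)/def2-SVP in the gas phase and a barrier is counted from the separated molecules, unless something else is named. On that footing, the climb comes out as a barrier of 15.8 kcal/mol at ωB97M-V/def2-TZVP//B3LYP-D3(BJ)/def2-SVP in the gas phase, in electronic energy, above the separated molecules.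

What does each kind of energy make of the same saddle point? The first correction brings a barrier of 17.8 kcal/mol at ωB97M-V/def2-TZVP//B3LYP-D3(BJ)/def2-SVP in the gas phase, in electronic energy with zero-point energy, above the separated molecules. The enthalpy of activation is the difference in enthalpy between the saddle point and the starting molecules, with zero-point energy, thermal energy and the pressure-volume term included. For this saddle point the calculation has a barrier of 17.0 kcal/mol at ωB97M-V/def2-TZVP//B3LYP-D3(BJ)/def2-SVP in the gas phase, in enthalpy, above the separated molecules. Free energy comes next, with a barrier of 31.4 kcal/mol at ωB97M-V/def2-TZVP//B3LYP-D3(BJ)/def2-SVP in the gas phase, in free energy (harmonic, 1 atm), above the separated molecules. A different treatment of the low modes brings a barrier of 31.9 kcal/mol at ωB97M-V/def2-TZVP//B3LYP-D3(BJ)/def2-SVP in the gas phase, in free energy (low modes after Grimme, 1 atm), above the separated molecules. A change of standard state yields a barrier of 29.5 kcal/mol at ωB97M-V/def2-TZVP//B3LYP-D3(BJ)/def2-SVP in the gas phase, in free energy (harmonic, 1 M), above the separated molecules. Both changes at once give a barrier of 30.0 kcal/mol at ωB97M-V/def2-TZVP//B3LYP-D3(BJ)/def2-SVP in the gas phase, in free energy (low modes after Grimme, 1 M), above the separated molecules.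

How does the number move when the structures stay and the method of the energy changes? In the calculation, with the saddle point and the minima on both sides kept as optimised at B3LYP-D3(BJ)/def2-SVP, the barrier in electronic energy above the separated molecules in the gas phase comes to 9.2 kcal/mol at B3LYP-D3(BJ)/def2-SVP, 15.1 kcal/mol at B3LYP-D3(BJ)/def2-TZVP, 12.7 kcal/mol at ωB97X-D/def2-SVP, 18.0 kcal/mol at ωB97X-D/def2-TZVP and 15.8 kcal/mol at ωB97M-V/def2-TZVP. Each shift is counted against the level of the geometry. Taking the basis set first, from B3LYP-D3(BJ)/def2-SVP to B3LYP-D3(BJ)/def2-TZVP//B3LYP-D3(BJ)/def2-SVP the barrier, counted from the separated molecules, rises by 5.9 kcal/mol; both barriers are in electronic energy in the gas phase. With the functional changed, from B3LYP-D3(BJ)/def2-SVP to ωB97X-D/def2-SVP//B3LYP-D3(BJ)/def2-SVP the barrier, counted from the separated molecules, rises by 3.5 kcal/mol; both barriers are in electronic energy in the gas phase. With both changed, from B3LYP-D3(BJ)/def2-SVP to ωB97X-D/def2-TZVP//B3LYP-D3(BJ)/def2-SVP the barrier, counted from the separated molecules, rises by 8.8 kcal/mol; both barriers are in electronic energy in the gas phase.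

What does a continuum around the molecules do to the barrier? For the first solvent, going from the gas phase to a conductor-like polarizable continuum model of acetonitrile at B3LYP-D3(BJ)/def2-SVP, in electronic energy, raises the barrier, counted from the separated molecules, by 1.3 kcal/mol. With its second model, going from the gas phase to the SMD (solvation model based on density) continuum model of acetonitrile at B3LYP-D3(BJ)/def2-SVP, in electronic energy, raises the barrier, counted from the separated molecules, by 2.4 kcal/mol. For the other solvent, going from the gas phase to a conductor-like polarizable continuum model of toluene at B3LYP-D3(BJ)/def2-SVP, in electronic energy, moves the barrier, counted from the separated molecules, by 0.8 kcal/mol: the two values count as about the same. With its second model, going from the gas phase to the SMD (solvation model based on density) continuum model of toluene at B3LYP-D3(BJ)/def2-SVP, in electronic energy, raises the barrier, counted from the separated molecules, by 2.0 kcal/mol.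

Where does the step lead? It ends with a reaction energy of -22.5 kcal/mol at ωB97M-V/def2-TZVP//B3LYP-D3(BJ)/def2-SVP in the gas phase, in electronic energy, between the minima at the two ends of the path. It also shows a reaction energy of -19.4 kcal/mol at B3LYP-D3(BJ)/def2-SVP in the gas phase, in electronic energy, between the minima at the two ends of the path.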